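`[CH2:8]=[S+:5][O-:6].C/[CH:9]=[CH:2]\c1cccnc1`

Notes to self on one swapped group. Read the drawings: `[CH2:8]=[S+:5][O-:6]` has a methylene end, C8, and an oxygen end, O6, both on S5. It adds across a cis alkene with a methyl group on C9 and the varied group on C2. C8-C9 forms, O6-C2 forms, and a ring of five atoms closes, while C9-C2 and C8-S5 each drop to a single bond. The one change: `C/[CH:9]=[CH:2]\c1cccnc1` has a 3-pyridyl group on C2, and `C/[CH:9]=[CH:2]\C(F)(F)F` has a trifluoromethyl group there. That group stands directly on a reacting atom: O6-C2 is the new bond at that atom.

The forecaster reasoned that the 3-pyridyl ring would lower the empty orbital of the alkene by conjugation and spread the partial charge developing at C2 over the ring. It pictured the flat ring picking up weak attractive contacts with the sulfur-oxygen fragment in the endo arrangement. The trifluoromethyl group was thought to withdraw electrons only inductively, with no conjugative delocalization to offer. The forecaster expected repulsion between fluorine and oxygen lone pairs in its endo placement. The forecaster concluded that the 3-pyridyl member would have the lower barrier and guessed the size of the gap.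

Barriers are counted from the separated molecules; unless something else is named they are given in electronic energy, in the gas phase, at ωB97M-V/def2-TZVP//B3LYP-D3(BJ)/def2-SVP. The blind forecast that the 3-pyridyl member would have the lower barrier holds: the barrier in electronic energy above the separated molecules at ωB97M-V/def2-TZVP//B3LYP-D3(BJ)/def2-SVP in the gas phase for the trifluoromethyl member, 21.5 kcal/mol, is higher than that for the 3-pyridyl member, 20.0 kcal/mol. As for the size of the gap, the blind forecast of 2.0 kcal/mol for the gap by which the 3-pyridyl member would lie below the other, both barriers taken in electronic energy above the separated molecules at ωB97M-V/def2-TZVP//B3LYP-D3(BJ)/def2-SVP in the gas phase, came out 0.5 kcal/mol too large, which counts as a hit. With the 3-pyridyl group on C2 in place of the trifluoromethyl group, the barrier in electronic energy above the separated molecules at ωB97M-V/def2-TZVP//B3LYP-D3(BJ)/def2-SVP in the gas phase of the 3-pyridyl member lies 1.5 kcal/mol below that of the trifluoromethyl member.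

Now the transition states of the two members. By bond order is meant the Wiberg bond order in the IAO basis, at B3LYP-D3(BJ)/def2-SVP. The transition state is early in both members. Start with O6-C2, the bond that ends on the atom carrying the varied group. O6-C2 at the transition state of the 3-pyridyl member, 2.46 Å, is longer than that bond at the transition state of the trifluoromethyl member, 2.21 Å. The share of its change in bond order that O6-C2 has made at the transition state of the 3-pyridyl member, 21%, is smaller than that at the transition state of the trifluoromethyl member, 29%.

Next is C8-C9, which forms at C9, the neighbour of C2. C8-C9 at the transition state of the 3-pyridyl member, 2.12 Å, is shorter than that bond at the transition state of the trifluoromethyl member, 2.19 Å. The share of its change in bond order that C8-C9 has made at the transition state of the trifluoromethyl member, 39%, and that at the transition state of the 3-pyridyl member, 44%, are about the same. Within the ring-bearing member, C8-C9 is further along than O6-C2 at the transition state of the 3-pyridyl member.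

The step ends in `C[C@@H]1CSO[C@@H]1c1cccnc1` and `C[C@H]1CSO[C@H]1C(F)(F)F`, and the reaction energy in electronic energy between the separate, relaxed molecules of the two sides at ωB97M-V/def2-TZVP//B3LYP-D3(BJ)/def2-SVP in the gas phase for the 3-pyridyl member, -36.5 kcal/mol, is lower than that for the trifluoromethyl member, -35.3 kcal/mol. Worth keeping beside that for the barriers: the barrier in electronic energy above the separated molecules at B3LYP-D3(BJ)/def2-SVP in the gas phase for the 3-pyridyl member, 8.3 kcal/mol, is lower than that for the trifluoromethyl member, 9.7 kcal/mol.

Does the barrier go with the C8-C9 distance at the transition state?

In this pair the lower barrier in electronic energy above the separated molecules at ωB97M-V/def2-TZVP//B3LYP-D3(BJ)/def2-SVP in the gas phase goes with the shorter C8-C9 distance at the transition state.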